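In `C[CH:7]=[C:2]=O.COC[CH:4]=[O:3]>>COC[C@H:4]1[C@@H:7](C)[C:2](=O)[O:3]1`, the bonds to be made are C7-C4 and C2-O3, and the bonds that drop to a single bond are C7-C2 and C4-O3. The step drawn here, read from left to right, is a [2+2] cycloaddition of a ketene with a carbonyl compound to a beta-lactone.

What is the ketene here? The molecule `C[CH:7]=[C:2]=O` is methylketene. Its reacting atoms are C7 and C2. C2 is the central carbon of the ketene unit: it carries a double bond to C7 and a double bond to an oxygen that bears no label. C7 is the outer carbon of that unit, and it bears a methyl group and a hydrogen.

What is the carbonyl compound? The molecule `COC[CH:4]=[O:3]` is methoxyacetaldehyde. Its reacting atoms are C4 and O3, the two ends of the aldehyde double bond. C4 bears a hydrogen and a methylene group, and that methylene group carries a methoxy group. O3 is bonded to C4 alone.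

Which atom meets which? C7 of the ketene binds to C4 of the aldehyde, so carbon meets carbon. C2 of the ketene binds to O3 of the aldehyde, so carbon meets oxygen.

What becomes of the double bonds? C7-C2 drops to a single bond, and C4-O3 drops to a single bond. Each of these pairs of atoms stays bonded. C2 keeps its double bond to the unlabelled oxygen, which forms no new bond in this step.

What does the product look like? The molecule `COC[C@@H:4]1[O:3][C:2](=O)[C@@H:7]1C` holds a four-membered ring of three carbons and one oxygen. Around the ring the atoms run C4, C7, C2, O3 and back to C4. C2 is the carbonyl carbon of the lactone, bonded to C7, to O3 and to the unlabelled oxygen. C7 bears the methyl group and a hydrogen. C4 bears the methoxymethyl group and a hydrogen. The two substituted carbons C4 and C7 are direct neighbours, and the product as drawn has a defined configuration at each of them.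

How far have the two forming bonds come at the saddle point of this step?

At B3LYP-D3(BJ)/def2-SVP in the gas phase: electronic energies, counted from the complex of the two partners; a bond's progress is the share made of its change in Wiberg bond order between the path's two ends. This step's barrier is 24.8 kcal/mol and its reaction energy -27.1 kcal/mol. At the saddle point C7-C4 measures 2.34 Å (bond order 0.30) and C2-O3 measures 1.78 Å (bond order 0.44).

The 342 steps of its class, computed alike, have a median of 34% for how far the two forming bonds have come at the saddle point, and eight of ten lie between 29% and 41%; here it is 36% on the mean: this step lies inside that span. These steps split at their median reaction energy, -30.7 kcal/mol: the more downhill half has its saddle points at a median of 32%, the other half at 36%: 4 points apart, the more downhill half the less far along, but step by step the tie is weak (a correlation of +0.33 between reaction energy and progress; under +0.50): in this class the two halves do not part clearly; this step is of the less downhill half. The 87 classes computed alike, cut in three by their median reaction energies: in the most downhill third (-107.9 kcal/mol to -31.5 kcal/mol) the classes' saddle points lie at a median of 27%, in the middle third at 39%, in the third at the uphill end (-9.5 kcal/mol to +39.7 kcal/mol) at 51%; this step's class, at -30.7 kcal/mol, is of the middle third; for related steps textbooks know this direction, the more downhill the earlier the saddle point, as the Hammond postulate. Within 7 points of the median of this step's class: there lie eight of ten or more of its steps, and so much a next step of the class has to allow for.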